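`CC(C)(CO)Nc1nc2sc(C(N)=O)c([NH2:1])[c:9]2[c:5](-[c:6]2[cH:2]ccc(O)[c:7]2[F:4])[n:3]1` I start at the far end, on the tertiary carbon with its pair of methyl groups and its hydroxymethyl arm. An amine nitrogen ties that carbon to a pyrimidine ring. I cross the ring and reach the fused thiophene, which carries a carboxamide and an amino group. H1 sits on that amino nitrogen. From the fusion atom C9 I step to C5, still in the pyrimidine ring. Geometries and energies come from OrbMol v2, a neural network potential. C5 holds a phenol ring through the single bond C6-C5, and that bond is what turns. What happens here is the passage of two joined aromatic rings through a common plane. Of the four atoms beside the axis, C9 belongs to a fused ring, N3 is bare, C7 bears a fluorine and C2 bears a hydrogen. In the flat form C7 lines up with N3, and C2 with C9. A second flat form, C7 beside C9, was left out. Now I have questions. How far from flat do the rings sit, and does the saddle point reach flat? The twist of one ring against the other goes from about 65° at the start to 24° in the transition structure and to about 70° at the end. The torsion angle C7-C6-C5-C9 measures 152° at the saddle. How tight does the fluorine edge get? At the saddle point, where C7 meets N3, F4···N3 is down to 2.54 Å. And the other edge, with its pair of hydrogens? On the edge where C2 faces C9, the closest contact at the transition state is H2···H1 at 1.88 Å. Does the frame bend at the pivot? The angle C6-C5-N3 is 116° at the start, 113° at the transition state and 116° at the end. Does the axis itself stretch? At the start C6-C5 is 1.49 Å, at the saddle point 1.50 Å, at the end 1.49 Å. How tall is the climb, and do the end points differ? I turn to the energies. The measure is gas-phase electronic energy, from the starting minimum. I put the climb at a 15.8 kcal/mol barrier. The barrier belongs to a single starting conformer. End minus start comes to 0.0 kcal/mol, and the two count as level. I add one last line to my notes. The potential imitates ωB97M-V with def2-TZVPD.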